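`CC[C:4]#[N+:3][CH2-:8].Cl[C:5]#[CH:2]>>CC[C:4]1=[N:3][CH2:8][C:5](Cl)=[CH:2]1`

`CC[C:4]#[N+:3][CH2-:8].c1csc([C:5]#[CH:2])c1>>CC[C:4]1=[N:3][CH2:8][C:5](c2cccs2)=[CH:2]1`

The pair shown is made of two reactions of a single class: each time, from left to right as drawn, a 1,3-dipolar cycloaddition of a nitrile ylide to an alkyne.

The single change between the two structures is the group on C5: the chloro member has a chlorine atom there, and the 2-thienyl member has a thiophene ring, attached through the ring carbon next to sulfur. The left-hand side of each reaction holds two molecules. One is the nitrile ylide, the same in both members: C4 bears an ethyl group and is triply bonded to N3, which bears a positive formal charge and is bonded to C8, a methylene end with a negative formal charge. The other is the alkyne, in which C5 is triply bonded to C2, and C2 bears a hydrogen. The right-hand side of each reaction is one neutral molecule with a five-membered ring. Its ring atoms run C4, N3, C8, C5, C2. Two bonds form: C4-C2 and C8-C5. C2-C5 is a triple bond on the left and a double bond on the right, and the carbon-nitrogen triple bond of the ylide is a double bond in the ring. The formal charges are gone. On both sides the changed group stands directly on C5, an atom whose bonds change.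

Right-hand side less left-hand side, taken between the separate, relaxed molecules of the two sides: that is either member's reaction energy; neither the kind of energy nor the medium changes: each number is an electronic reaction energy in the gas phase; reaction energies are ranked with their signs, the more negative being the lower, and not ranked at 1.0 kcal/mol or less apart; at neither level is a structure relaxed again: reactants and products stand as optimised at B3LYP-D3(BJ)/def2-SVP.

The chloro member has a reaction energy of -95.6 kcal/mol at B3LYP/def2-SVP, the 2-thienyl member one of -88.4 kcal/mol; the difference comes to 7.2 kcal/mol, and the lower value belongs to the chloro member.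

The reaction energies at B3LYP-D3(BJ)/def2-SVP are -101.1 kcal/mol (the chloro member) and -95.2 kcal/mol (the 2-thienyl member); the chloro member's reaction energy is the lower of the two, by 5.9 kcal/mol.

Subtracting the chloro member's reaction energy from the 2-thienyl member's gives the energy of a formal exchange: the 2-thienyl member's reaction forwards, the chloro member's backwards.

The shifts from B3LYP/def2-SVP to B3LYP-D3(BJ)/def2-SVP are -5.5 kcal/mol (the chloro member) and -6.8 kcal/mol (the 2-thienyl member): the difference goes from +7.2 kcal/mol to +5.9 kcal/mol, a change of 1.3 kcal/mol.

For this class the count runs over 330 pairs, which draw on 305 reactions: the median sizes are 7.0 kcal/mol for the shift of a reaction energy and 0.7 kcal/mol for the change of a difference; in eight pairs out of ten the change stays at 1.4 kcal/mol or less; for the 218 pairs that can be ranked at B3LYP/def2-SVP, the ranking at B3LYP-D3(BJ)/def2-SVP is the same in 161, reversed in 1 and too close to call in 56; this pair was itself counted for the class.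

Looking ahead to the next pair of this class, take the difference as it stands at B3LYP/def2-SVP and use that value at B3LYP-D3(BJ)/def2-SVP: eight pairs out of ten stay within 1.4 kcal/mol; of the 218 ranked pairs the ranking survives in 161; for a single reaction energy the median shift is 7.0 kcal/mol: at least twice a difference's 0.7 kcal/mol; what is measured is the change of level, not the error of either level.

Held against that rule, this pair's difference changes by 1.3 kcal/mol, within the rule's 1.4 kcal/mol; the chloro member stays the lower member, at B3LYP/def2-SVP and at B3LYP-D3(BJ)/def2-SVP.

How often such an estimate holds was counted on some computed cases of the class; for further cases it may hold less often.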